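`CO[C:6]1=[C:9](c2ncco2)[CH2:2][O:3][C:1](=O)[CH2:4]1`

A methoxy group sits on C6 and an oxazole ring on C9, the two carbons of the ring double bond in the reactant of `CO[C:6]1=[C:9](c2ncco2)[CH2:2][O:3][C:1](=O)[CH2:4]1>>CO[C:6]([C:9](c1ncco1)=[CH2:2])=[CH2:4].O=[C:1]=[O:3]`. The reactant holds a six-membered ring. Walking round it from the double bond, one passes C6, C9, the methylene carbon C2, the ring oxygen O3, the carbonyl carbon C1 and the methylene carbon C4, which is joined back to C6. C2 therefore stands next to the carbon with the oxazole ring, and C4 next to the carbon with the methoxy group. C1 carries a doubly bonded oxygen besides O3, so the ring is a lactone.

The step drawn here, read from left to right, is a retro-hetero-Diels-Alder loss of carbon dioxide from a 3,6-dihydro-2-pyranone to a diene.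

The drawn structures fix the bookkeeping. C2-O3 breaks and C4-C1 breaks. C4-C6 rises to a double bond, C9-C2 rises to a double bond and O3-C1 rises to a double bond, while C6-C9 drops to a single bond. The four carbons C4, C6, C9 and C2 end up as the diene `[CH2:4]=[C:6](OC)[C:9](=[CH2:2])c1ncco1`, with the methoxy group still on C6 and the oxazole ring still on C9. C1 departs with its two oxygens as `O=C=O`.

From these structures alone, the two breaking bonds would look very unequal. The forecaster reasoned that positive charge would develop on C2 as C2-O3 stretched. That charge should be conjugated through C9 and C6 to the methoxy oxygen, a strong donor. The negative charge on O3 should spread over the two oxygens on C1. The oxazole ring was mistakenly thought to delocalise charge in the same fragment: it sits on C9, the middle carbon of the developing allyl cation, so resonance cannot carry the charge into it. C4-C1 would have nothing comparable to stabilise its cleavage. The forecaster concluded that C2-O3 should therefore move ahead of C4-C1 on a path with a single stage. The forecaster expected one transition state roughly midway along that path. It reasoned that the bond going ahead would be largely broken there and the other largely intact. For the height, the forecaster reasoned from the same premises that the methoxy and oxazole groups would lower the cost of this polar route. It expected the gain from carbon dioxide to come only late on the path. The forecaster concluded with a single figure for the barrier.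

The calculation can now be followed along the path. For everything below, energies are given in electronic energy at B3LYP-D3(BJ)/def2-SVP in the gas phase, unless something else is named, and a barrier is counted from the minimum at the reactant end of the path. In the same way, the charges are IAO charges and the bond orders are of Wiberg's kind, in the IAO basis.

Where does the saddle point lie in the stretch of bond change? The transition state comes at 50% of the stretch of the path in which the bonds change. In the saddle structure the eye goes to the two breaking bonds: at 50% of the stretch of the path in which the bonds change the electronic energy at B3LYP-D3(BJ)/def2-SVP in the gas phase is 33.4 kcal/mol above the minimum at the reactant end of the path, with C4-C1 at 1.70 Å (bond order 0.69), C2-O3 at 2.25 Å (0.25). For this pair, at the transition state, C2-O3 is further along than C4-C1. The blind forecast that the transition state would be central holds: judged by how far the bond changes have come, the transition state is central.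

How high is that saddle point? The calculation gives a 33.4 kcal/mol barrier in electronic energy above the minimum at the reactant end of the path at B3LYP-D3(BJ)/def2-SVP in the gas phase. Beside it stands a 37.0 kcal/mol barrier in electronic energy above the minimum at the reactant end of the path at ωB97M-V/def2-TZVP//B3LYP-D3(BJ)/def2-SVP in the gas phase. The blind forecast of 36.0 kcal/mol for the barrier in electronic energy above the minimum at the reactant end of the path at B3LYP-D3(BJ)/def2-SVP in the gas phase came out 2.6 kcal/mol too high.

Turning to the sequence of the two breaks: the blind forecast that C2-O3 would change before C4-C1 along the path holds: along the path C2-O3 changes before C4-C1. How far apart along the stretch do these two changes lie? C2-O3 reaches half of its change at 35% of the stretch of the path in which the bonds change, and C4-C1 reaches half of its change at 65% of that stretch. As for the shape of the profile, the blind forecast that the path would run in one stage holds: the path has a single stage.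

The next place to look is the far edge of the stretch of bond change, with the same two bonds in view. At 98% of the stretch of the path in which the bonds change the electronic energy at B3LYP-D3(BJ)/def2-SVP in the gas phase is 16.0 kcal/mol above the minimum at the reactant end of the path, with C4-C1 at 2.36 Å (bond order 0.10), C2-O3 at 2.61 Å (0.02). At 98% of that stretch the path is not yet at its end: the energy there lies 16.7 kcal/mol above the minimum at the product end of the path. The whole step has a reaction energy of -0.7 kcal/mol in electronic energy between the minima at the two ends of the path at B3LYP-D3(BJ)/def2-SVP in the gas phase.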